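Let us start with what is drawn. The reactant `C[c:8]1o[c:7](N)[cH:2][c:3]1N` is a five-membered ring with one oxygen, and the two carbons that flank that oxygen are C7 and C8. C7 carries an amino group, C8 carries a methyl group. C3, next to C8, carries a second amino group, and C2 between C7 and C3 carries only a hydrogen. In the product `C[C@:8]12O[C@@:7]1(N)[CH:2]=[C:3]2N` the oxygen sits in a three-membered ring with C7 and C8, and the four carbons make a four-membered ring alongside it.

Which bonds must change to get there? C7-C8 forms, across the ring. C7-C2 drops to a single bond, C3-C2 rises to a double bond, and C8-C3 drops to a single bond. Nothing enters or leaves the molecule.

What would one expect from the drawing alone? The forecaster reasoned that the ring gives up its cyclic stabilisation and that C7 and C8 end as tetrahedral centres shared by two small rings. It reasoned that the product should therefore stand high in energy, and that the transition state should then look like the product. The forecaster thought that the amino group on C7 and the methyl group on C8 would ease the closure, so the barrier should come out below that of the bare ring. It expected bond making and pyramidalisation to go hand in hand, through one transition state with nothing in between.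

Now we walk the path, and we need our conventions on the board: the level is B3LYP-D3(BJ)/def2-SVP in the gas phase and the energies are given in electronic energy, unless something else is named; a barrier is counted from the minimum at the reactant end of the path. For the bonding, the charges are IAO charges and the bond orders are of Wiberg's kind, in the IAO basis.

We keep our eyes on the two carbons beside the oxygen. The calculation gives us this much on the reactant side of the top: 24% into the stretch of the path in which the bonds change, the electronic energy at B3LYP-D3(BJ)/def2-SVP in the gas phase stands at 76.3 kcal/mol above the minimum at the reactant end of the path; C7-C8 is 1.91 Å long (bond order 0.30).

How high is the top itself? The calculation gives a barrier of 77.0 kcal/mol in electronic energy above the minimum at the reactant end of the path at B3LYP-D3(BJ)/def2-SVP in the gas phase. On the same geometries a second functional gives a barrier of 75.6 kcal/mol in electronic energy above the minimum at the reactant end of the path at ωB97M-V/def2-TZVP//B3LYP-D3(BJ)/def2-SVP in the gas phase. On the height, then: the blind forecast of 58.0 kcal/mol for the barrier in electronic energy above the minimum at the reactant end of the path at B3LYP-D3(BJ)/def2-SVP in the gas phase came out 19.0 kcal/mol too low.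

Where does the top lie along the stretch? In the calculation the transition state lies at 36% of the stretch of the path in which the bonds change. On its placement: the blind forecast that the transition state would be late does not hold: judged by how far the bond changes have come, the transition state is early.

Next we look at the same pair of carbons close to the product end of the stretch, where the calculation finds that 96% into the stretch of the path in which the bonds change, the electronic energy at B3LYP-D3(BJ)/def2-SVP in the gas phase stands at 66.4 kcal/mol above the minimum at the reactant end of the path; C7-C8 is 1.49 Å long (bond order 0.85).

One question is left on the board, namely how the four bond changes are spread along the way. On that: the blind forecast that the path would run in one stage holds: along the path the bonds change in one stage.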